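`COC(=O)[c:1]1[n:8][cH:10][cH:4][n:11][n:7]1.CC[C:5](C)=[CH2:2]`

Question: how high is the barrier of this step, and which numbers can be quoted for its one saddle point?

The ester group sits on C1, which stands between N7 and N8 in the six-membered ring of `COC(=O)[c:1]1[n:8][cH:10][cH:4][n:11][n:7]1`. C4 lies opposite C1, carries a hydrogen and stands between C10 and N11. In `[CH2:2]=[C:5](C)CC`, C5 carries a methyl and an ethyl group, and C2 is the methylene end. The step as drawn is `COC(=O)[c:1]1[n:8][cH:10][cH:4][n:11][n:7]1.CC[C:5](C)=[CH2:2]>>CC[C@@:5]1(C)[C@@:1]2(C(=O)OC)[N:8]=[CH:10][C@H:4]([N:11]=[N:7]2)[CH2:2]1`.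

The step drawn here, read from left to right, is a Diels-Alder reaction of an azine with an alkene.

C1-C5 forms and C4-C2 forms in the same step. N7-N11 and N8-C10 each rise to a double bond. C5-C2, C1-N7, N11-C4, C1-N8 and C10-C4 each drop to a single bond.

The forecaster reasoned that the ester group on C1 would bring down the empty orbital of the ring. It thought the alkyl groups on C5 would raise the filled orbital of the alkene and leave a moderate gap. It argued that attaching C5 to the substituted C1 would cost energy. It expected the loss of the ring's stabilization to add to the barrier. The forecaster reasoned that two new carbon-carbon single bonds would outweigh the lost pi bonds. It expected a net release of energy, reduced by the lost ring stabilization and by the new bicyclic skeleton with its quaternary centre.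

For the answer itself, what follows is electronic energy at ωB97M-V/def2-TZVP on geometries from B3LYP-D3(BJ)/def2-SVP in the gas phase wherever nothing else is named, with each barrier counted from the separated molecules. The climb comes out as a barrier of 17.6 kcal/mol in electronic energy above the separated molecules at ωB97M-V/def2-TZVP//B3LYP-D3(BJ)/def2-SVP in the gas phase.

The blind forecast of 27.0 kcal/mol for the barrier in electronic energy above the separated molecules at ωB97M-V/def2-TZVP//B3LYP-D3(BJ)/def2-SVP in the gas phase was 9.4 kcal/mol too high.

Zero-point energy comes in first, giving a barrier of 19.1 kcal/mol in electronic energy with zero-point energy above the separated molecules at ωB97M-V/def2-TZVP//B3LYP-D3(BJ)/def2-SVP in the gas phase. Enthalpy gives a barrier of 18.4 kcal/mol in enthalpy above the separated molecules at ωB97M-V/def2-TZVP//B3LYP-D3(BJ)/def2-SVP in the gas phase. Free energy then stands at a barrier of 33.6 kcal/mol in free energy (harmonic, 1 atm) above the separated molecules at ωB97M-V/def2-TZVP//B3LYP-D3(BJ)/def2-SVP in the gas phase. The treatment of low modes after Grimme places the entropy of each vibration between that of a harmonic oscillator and that of a free rotor, the closer to the rotor the softer the vibration, while zero-point energy and enthalpy stay harmonic. This treatment gives a barrier of 33.6 kcal/mol in free energy (low modes after Grimme, 1 atm) above the separated molecules at ωB97M-V/def2-TZVP//B3LYP-D3(BJ)/def2-SVP in the gas phase. The standard state comes last, with a barrier of 31.7 kcal/mol in free energy (harmonic, 1 M) above the separated molecules at ωB97M-V/def2-TZVP//B3LYP-D3(BJ)/def2-SVP in the gas phase and a barrier of 31.7 kcal/mol in free energy (low modes after Grimme, 1 M) above the separated molecules at ωB97M-V/def2-TZVP//B3LYP-D3(BJ)/def2-SVP in the gas phase.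

The level of theory is the remaining question. Keeping the structures of the saddle point and of the minima on both sides as B3LYP-D3(BJ)/def2-SVP gave them, the barrier in electronic energy above the separated molecules in the gas phase is 12.0 kcal/mol at B3LYP-D3(BJ)/def2-SVP, 24.1 kcal/mol at B3LYP/6-31G(d), 17.0 kcal/mol at B3LYP-D3(BJ)/def2-TZVP, 17.4 kcal/mol at M06-2X/def2-TZVP and 17.6 kcal/mol at ωB97M-V/def2-TZVP. First among the shifts, in electronic energy in the gas phase, the change from B3LYP-D3(BJ)/def2-SVP to B3LYP/6-31G(d)//B3LYP-D3(BJ)/def2-SVP raises the barrier, counted from the separated molecules, by 12.1 kcal/mol. Next, in electronic energy in the gas phase, the change from B3LYP-D3(BJ)/def2-SVP to B3LYP-D3(BJ)/def2-TZVP//B3LYP-D3(BJ)/def2-SVP raises the barrier, counted from the separated molecules, by 5.0 kcal/mol. Finally, in electronic energy in the gas phase, the change from B3LYP-D3(BJ)/def2-SVP to M06-2X/def2-TZVP//B3LYP-D3(BJ)/def2-SVP raises the barrier, counted from the separated molecules, by 5.4 kcal/mol.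

The step leads to the bridged adduct `CC[C@]1(C)C[C@@H]2C=N[C@@]1(C(=O)OC)N=N2`. The path has a reaction energy of -12.6 kcal/mol in electronic energy between the minima at the two ends of the path at ωB97M-V/def2-TZVP//B3LYP-D3(BJ)/def2-SVP in the gas phase. The same minima give a reaction energy of -6.1 kcal/mol in electronic energy between the minima at the two ends of the path at B3LYP-D3(BJ)/def2-SVP in the gas phase. The separate molecules give a reaction energy of -18.3 kcal/mol in electronic energy between the separate, relaxed molecules of the two sides at ωB97M-V/def2-TZVP//B3LYP-D3(BJ)/def2-SVP in the gas phase.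

The blind forecast of -14.0 kcal/mol for the reaction energy in electronic energy between the separate, relaxed molecules of the two sides at ωB97M-V/def2-TZVP//B3LYP-D3(BJ)/def2-SVP in the gas phase was 4.3 kcal/mol too high.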